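Notes to self on the methylcyclopentadiene plus acrylonitrile fork. Start with what the drawings show. The diene `C[C:5]1=[CH:4]C[CH:2]=[CH:8]1` is a five-membered ring whose conjugated carbons run C4, C5, C8, C2. A methyl group sits on the inner carbon C5, so C4 is the terminus next to the methyl-bearing carbon and C2 is the terminus next to the unsubstituted C8. The ring methylene links C4 and C2. The alkene `N#C[CH:6]=[CH2:1]` carries the cyano group on C6, and C1 is a plain methylene end.

The fork has two switches. One is which diene terminus meets which alkene carbon. On the two meta paths the new bonds are C4-C6 and C2-C1; on the two para paths the new bonds are C4-C1 and C2-C6. In each case C4-C5 and C8-C2 drop to single bonds, C5-C8 rises to a double bond, and the alkene bond between C1 and C6 drops to a single bond. The other switch is the endo or exo arrangement, which gives each pairing two products. That makes four bicyclic products: endo meta `CC1=C[C@@H]2C[C@H](C#N)[C@H]1C2`, exo para `CC1=C[C@@H]2C[C@H]1C[C@H]2C#N`, endo para `CC1=C[C@@H]2C[C@H]1C[C@@H]2C#N` and exo meta `CC1=C[C@@H]2C[C@H]1[C@@H](C#N)C2`. In all four the reacting atoms form a ring of six atoms at the transition state.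

What would one expect from the drawings alone? The forecaster reasoned that the methyl group on C5 feeds electron density into the diene and makes C4 the more nucleophilic terminus. It reasoned that the cyano group makes C1 the more electrophilic alkene carbon. Pairing C4 with C1 should then give the better matched transition state, which would put both para paths below both meta paths. The forecaster argued that within each pairing the endo arrangement would keep a contact between the cyano group and the diene that the exo arrangement would lack. The regiochemical gap was expected to be larger than the endo-exo gap.

Before any energy, the conventions: the level is ωB97M-V/def2-TZVP//B3LYP-D3(BJ)/def2-SVP in the gas phase and the energies are given in electronic energy, unless something else is named; a barrier is counted from the separated molecules. On the ranking of the four barriers, the blind forecast that the barriers would rise in the order the endo para path, the exo para path, the endo meta path and the exo meta path stays open: the calculation does not settle it: in rising order of the barrier in electronic energy above the separated molecules at ωB97M-V/def2-TZVP//B3LYP-D3(BJ)/def2-SVP in the gas phase: the endo para path, 13.3 kcal/mol, and the endo meta path, 13.5 kcal/mol, and the exo para path, 13.5 kcal/mol, and the exo meta path, 14.1 kcal/mol, about the same.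

For the two endo paths side by side, the barrier in electronic energy above the separated molecules at ωB97M-V/def2-TZVP//B3LYP-D3(BJ)/def2-SVP in the gas phase of the endo para path and that of the endo meta path lie 0.2 kcal/mol apart, which counts as about the same. The verdict for that pair is that the endo para path and the endo meta path lie too close to name a winner. Across the whole set the calculation finds a range of 0.8 kcal/mol between the lowest and the highest value of the barrier in electronic energy above the separated molecules at ωB97M-V/def2-TZVP//B3LYP-D3(BJ)/def2-SVP in the gas phase in the series.

Now the geometries, one path at a time. One more convention is needed here: by bond order is meant the Wiberg bond order in the IAO basis, by charge the IAO charge, at B3LYP-D3(BJ)/def2-SVP. As to position along the path, the transition state is early in all four paths. On the endo meta path, C4-C6 at the transition state of the endo meta path, 2.40 Å, is longer than C2-C1, 2.09 Å. On the exo para path, C4-C1 at the transition state of the exo para path, 2.08 Å, is shorter than C2-C6, 2.43 Å, and at the transition state of the exo para path, C2-C6 is less advanced than C4-C1. On the endo para path, C2-C6 at the transition state of the endo para path, 2.44 Å, is longer than C4-C1, 2.07 Å, and C4-C1 is further along than C2-C6 at the transition state of the endo para path. On the exo meta path, C4-C6 at the transition state of the exo meta path, 2.37 Å, is longer than C2-C1, 2.11 Å.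

Charges on the alkene carbons, as a contrast between members: the endo meta saddle point carries -0.22 e on C6 at the transition state of the endo meta path and -0.26 e on C1. The endo para saddle point carries -0.25 e on C1 at the transition state of the endo para path and -0.23 e on C6.

Worth keeping for later is how the barriers look at the level of the geometries themselves. The endo meta path has a barrier of 7.7 kcal/mol in electronic energy above the separated molecules at B3LYP-D3(BJ)/def2-SVP in the gas phase on the endo meta path. The exo para path has a barrier of 8.0 kcal/mol in electronic energy above the separated molecules at B3LYP-D3(BJ)/def2-SVP in the gas phase on the exo para path. The endo para path has a barrier of 8.0 kcal/mol in electronic energy above the separated molecules at B3LYP-D3(BJ)/def2-SVP in the gas phase on the endo para path. The exo meta path has a barrier of 8.7 kcal/mol in electronic energy above the separated molecules at B3LYP-D3(BJ)/def2-SVP in the gas phase on the exo meta path.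

Finally the product side of the four paths, in rising order of the reaction energy in electronic energy between the separate, relaxed molecules of the two sides at ωB97M-V/def2-TZVP//B3LYP-D3(BJ)/def2-SVP in the gas phase: the endo meta path, -33.1 kcal/mol, and the endo para path, -32.9 kcal/mol, and the exo para path, -32.9 kcal/mol, and the exo meta path, -32.7 kcal/mol, about the same.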